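`[H]/[N:5]=[C:6](/C(=C)C)[CH2:1][CH2:4][NH2:3]>>C=C(C)[C:6]([NH2:5])=[CH2:1].[NH:3]=[CH2:4]` Which atom of the chain between the primary amino group and the imine nitrogen changes its charge most on the way to the transition state? As drawn, the reactant is an imine whose carbon bears an isopropenyl group and an aminoethyl chain. One hydrogen of the amino group passes to the imine nitrogen and the chain is cut: N5-H3 forms, N3-H3 breaks, C1-C4 breaks. The products are an amino-substituted diene and methanimine. In the calculation, where the path ends, the product molecules lie side by side in one complex.

Reactant end of the path, transition state, product end: in that order, the named atoms' IAO charges, at B3LYP-D3(BJ)/def2-SVP, in e: H3 0.22, 0.24, 0.26; N3 -0.54, -0.44, -0.39; C4 -0.12, -0.10, -0.07; C1 -0.29, -0.36, -0.41; C6 0.17, 0.16, 0.12; N5 -0.44, -0.52, -0.50. N3 is the nitrogen of the primary amino group at the end of the chain, bonded to the methylene carbon C4 and to the migrating hydrogen H3; among the named atoms N3 has become more positive by 0.10 e on the way to the transition state, more than any other. Most of the shift in charge on the named atoms is done by the transition state.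

Bond by bond, the Wiberg order (IAO basis, at B3LYP-D3(BJ)/def2-SVP) at the reactant end of the path, the transition state, the product end: N5-H3 0.00, 0.39, 0.85; N3-H3 0.93, 0.51, 0.06; C1-C4 0.97, 0.34, 0.00; C4-N3 1.04, 1.53, 2.04; C1-C6 1.00, 1.45, 1.73; C6-N5 1.89, 1.36, 1.15. C1-C4 is the bond between the two methylene carbons of the chain, and N5-H3 joins the imine nitrogen to the hydrogen that comes from the amino group; of the bonds that form or break, C1-C4, which breaks, has come furthest at the transition state, 65% of its change in bond order, and N5-H3, which forms, least, 45%. Reactant end of the path, transition state, product end: in that order, the sum of the Wiberg orders of the changing bonds that end at one atom: N3 (N3-H3 and C4-N3): 1.97, 2.04, 2.10, the transition state's neither the lowest nor the highest of the three by as much as 0.10. At the transition state the reacting atoms form a ring of six atoms, and for this passage of H3 with cleavage of the chain the calculation gives a barrier of 49.6 kcal/mol in electronic energy above the minimum at the reactant end of the path at ωB97M-V/def2-TZVP//B3LYP-D3(BJ)/def2-SVP in the gas phase.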